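`CO[C:5]1=[CH:6][CH2:11][CH:3]=[C:1](C)[CH2:10]1`

One new bond has to be made, H11-H10, and two have to be broken, H11-C11 and C10-H10. The reaction as drawn is `CO[C:5]1=[CH:6][CH2:11][CH:3]=[C:1](C)[CH2:10]1>>CO[c:5]1[cH:6][cH:11][cH:3][c:1](C)[cH:10]1.[H][H]`. The step drawn here, read from left to right, is a loss of dihydrogen from a cyclohexa-1,4-diene to an arene. The reactant `CO[C:5]1=[CH:6][CH2:11][CH:3]=[C:1](C)[CH2:10]1` is a six-membered carbon ring with two double bonds. These are C5-C6 and C1-C3. C5 carries the methoxy group and C1 the methyl group. The remaining ring atoms, C10 and C11, are saturated: C10 lies between C5 and C1, and C11 lies between C6 and C3. Each of these two carbons carries two hydrogens, and one of each pair leaves, H10 from C10 and H11 from C11. C10 and C11 stand opposite each other in the ring, so H11 and H10 start on atoms that share no bond.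

The products are the arene `CO[c:5]1[cH:6][cH:11][cH:3][c:1](C)[cH:10]1`, which keeps the methoxy group on C5 and the methyl group on C1, and dihydrogen, `[H][H]`. In the arene the ring bonds are all drawn alike, so the single bonds C11-C6, C11-C3, C5-C10 and C10-C1 gain double-bond character, and C6-C5 and C1-C3 lose double-bond character.

The path can now be followed from the reactant end. What follows is electronic energy at B3LYP-D3(BJ)/def2-SVP in the gas phase wherever nothing else is named, with each barrier counted from the minimum at the reactant end of the path. Bond orders are Wiberg bond orders in the IAO basis. The atoms to watch are H11 and H10, with their carbons C11 and C10. In the calculation, at 1% of the stretch of the path in which the bonds change the electronic energy at B3LYP-D3(BJ)/def2-SVP in the gas phase is 22.9 kcal/mol above the minimum at the reactant end of the path, with H11-H10 at 1.63 Å (bond order 0.04), H11-C11 at 1.16 Å (0.87), C10-H10 at 1.15 Å (0.87).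

Where does the transition state lie? The transition state lies at 35% of the stretch of the path in which the bonds change. How far have the bond changes come at that point? Judged by how far the bond changes have come at the transition state, 48% on average (under 40% early, over 60% late), the transition state is central; the per cent of the stretch says where it lies on the way, which is another measure. How high is this saddle point? The climb comes out as a barrier in electronic energy above the minimum at the reactant end of the path at B3LYP-D3(BJ)/def2-SVP in the gas phase that comes to 49.2 kcal/mol. Beside it stands a barrier in electronic energy above the minimum at the reactant end of the path at ωB97M-V/def2-TZVP//B3LYP-D3(BJ)/def2-SVP in the gas phase that comes to 53.2 kcal/mol.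

Do the two breaking bonds, H11-C11 and C10-H10, change together or one after the other? Along the path H11-C11 and C10-H10 change together. And which of the two has come further at the transition state? At the transition state, H11-C11 and C10-H10 are about equally far along. At what point of the stretch does each of the three drawn bonds reach the midpoint of its change? H11-C11 reaches half of its change at 34% of the stretch of the path in which the bonds change, C10-H10 reaches half of its change at 35% of that stretch, and H11-H10 reaches half of its change at 39% of that stretch.

The bond to read next is H11-H10, with H11-C11 and C10-H10 beside it. At 95% of the stretch of the path in which the bonds change the electronic energy at B3LYP-D3(BJ)/def2-SVP in the gas phase is 24.7 kcal/mol above the minimum at the reactant end of the path, with H11-H10 at 0.77 Å (bond order 0.93), H11-C11 at 2.12 Å (0.05), C10-H10 at 2.09 Å (0.05). The point at 95% of that stretch is not the path's end: its energy stands 24.1 kcal/mol above the minimum at the product end of the path. The calculation gives a 0.6 kcal/mol reaction energy in electronic energy between the minima at the two ends of the path at B3LYP-D3(BJ)/def2-SVP in the gas phase.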